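`O=[c:1]1[o:3][n:9][c:5]([CH:8]2CCC2)[o:4]1`

A cyclobutyl group sits on C5, tied through its ring carbon C8, and a carbonyl oxygen sits on C1; these are the groups at the reacting atoms in the drawing: `O=[c:1]1[o:3][n:9][c:5]([CH:8]2CCC2)[o:4]1>>O=[C:1]=[O:3].C1C[CH:8]([N:9]=[C:5]=[O:4])C1`. The starting material is `O=c1onc(C2CCC2)o1`, and the two products are `O=C=O` and `O=C=NC1CCC1`. As drawn, from left to right, this step is a loss of carbon dioxide from a dioxazolone to an isocyanate (the Lossen type).

Take the starting ring atom by atom. It has five members: C1, O3, N9, C5 and O4. C1 carries the carbonyl oxygen outside the ring and has O3 and O4 as its ring neighbours. O3 is tied to N9, N9 is tied to C5, and C5 is tied to O4, which closes the ring back to C1. The ring therefore holds two carbons, two oxygens and one nitrogen. N9, O3 and O4 carry nothing beyond their ring neighbours, and the one group on the ring outside C1 is the cyclobutyl group on C5. Its carbon C8 bears one hydrogen and has two methylene groups as neighbours. The cyclobutane ring has four carbons: C8 and three methylene groups.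

Now the bonds that change. One bond forms and three break. N9-O3 breaks, and C1-O4 breaks, so the starting ring opens at two places. The fragment made of C1, O3 and the carbonyl oxygen leaves as carbon dioxide, and O3-C1 rises to a double bond. C8-C5 breaks and C8-N9 forms, so the cyclobutyl group moves from carbon to the neighbouring nitrogen. The cyclobutane ring itself is carried across whole, and C8 keeps its hydrogen and its two methylene neighbours. N9 and C5 stay joined in both structures. C5-O4 rises to a double bond. In the isocyanate, C5 stands between N9 and O4, and N9 now carries the cyclobutyl group through C8. In the carbon dioxide, C1 stands between O3 and the oxygen that was its carbonyl oxygen in the starting ring.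

At B3LYP-D3(BJ)/def2-SVP in the gas phase: electronic energies, counted from the minimum at the reactant end of the path; a bond's progress is the share made of its change in Wiberg bond order between the path's two ends. The step has a barrier of 37.2 kcal/mol and a reaction energy of -45.5 kcal/mol. The saddle point in numbers: C8-N9 2.21 Å (bond order 0.13), C8-C5 1.56 Å (bond order 0.82), N9-O3 1.94 Å (bond order 0.35) and C1-O4 2.15 Å (bond order 0.19). On the mean the four forming and breaking bonds have come 44% of their way at the saddle point; the 255 steps of its class computed alike show a median of 45%, eight of ten between 44% and 46%: this step lies at the lower edge of that span, within a point of its end. Cut in two at their median reaction energy, -46.1 kcal/mol, these steps stand so: the more downhill half has its saddle points at a median of 45%, the other half at 45%: within a point of each other: in this class the two halves do not part; this step is of the less downhill half. Beside two other classes computed alike, from the most downhill on, each with its median reaction energy and the median of how far the bonds have come at its saddle points: this step's own class, 255 steps: -46.1 kcal/mol, 45%; 60 steps of the kind a 1,3-dipolar cycloaddition of a nitrone to a nitrile: -16.6 kcal/mol, 40%; 701 steps of the kind an electrocyclic ring opening of a cyclobutenone to a vinylketene: -1.1 kcal/mol, 59%. Within one point of the median of this step's class: there lie eight of ten or more of its steps, and so much a next step of the class has to allow for.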